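The bonds to be made and broken stand in `CC(NN)[CH2:6][OH:5]>>CC(NN)[CH:6]=[O:5].[H][H]`: H5-H6 has to be made, and C6-H6 and O5-H5 have to be broken. In this step, as in every member of its class, a hydrogen-hydrogen bond forms, a carbon-hydrogen bond breaks, a hydrogen-oxygen bond breaks and a carbon-oxygen single bond becomes a double bond; the members are steps that start from one molecule, all from two public data sets and recomputed here. Membership goes by the changing bonds and by which of them share an atom, not by what else the molecule bears; the largest member has 9 non-hydrogen atoms. The reactant `CC([CH2:6][OH:5])NN` is a primary alcohol on a three-carbon chain: a methyl group, a branching carbon, and C6, which carries the hydroxyl group. The branching carbon bears the methyl group, one hydrogen, C6 and a hydrazine group, attached through one nitrogen, with the other nitrogen terminal. These are four different groups, and the drawing assigns this carbon no configuration. All the reacting atoms lie at the alcohol end. C6 is a methylene carbon: it bears H6, a second hydrogen, O5 and the branching carbon. O5 bears C6 and H5. No atom carries a formal charge on either side of the reaction. At the saddle point the reacting atoms H5, O5, C6 and H6 form a ring of four atoms. The one molecule of the reactant gives two molecules, the aldehyde `CC([CH:6]=[O:5])NN` and dihydrogen `[H][H]`. New in the aldehyde is the double bond: C6-O5 rises to a double bond, C6 now bears O5, its second hydrogen and the branching carbon, and O5 bears C6 alone. H5 and H6 are now bonded to each other in dihydrogen. Electronic energies in the gas phase, barriers from the minimum at the reactant end of the path; both levels on geometries from B3LYP-D3(BJ)/def2-SVP. At M06-2X/def2-TZVP this step's barrier is 97.7 kcal/mol, at ωB97M-V/def2-TZVP 96.0 kcal/mol: a move by -1.7 kcal/mol. Of its class 106 steps are computed alike: for them that move has a median of -1.8 kcal/mol, and eight of ten lie between -2.7 kcal/mol and -1.4 kcal/mol: this step lies inside that span. A next step of this class computed alike: its barrier at M06-2X/def2-TZVP plus the class's median, give or take 0.9 kcal/mol, is what to expect at ωB97M-V/def2-TZVP: it held in eight of ten or more of these steps. With nothing added this step's barrier at M06-2X/def2-TZVP lies 1.7 kcal/mol from the one at ωB97M-V/def2-TZVP; the class's median brings it to 95.9 kcal/mol, which is 0.1 kcal/mol off: within the allowance. The 106 steps counted include this step.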